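`CO[C:7]([CH:8]=[CH2:9])=[CH2:1].c1cncc(C[CH:3]=[O:4])c1`

New bonds to make: C9-C3 and C1-O4, in the step `CO[C:7]([CH:8]=[CH2:9])=[CH2:1].c1cncc(C[CH:3]=[O:4])c1>>CO[C:7]1=[CH:8][CH2:9][C@H:3](Cc2cccnc2)[O:4][CH2:1]1`. Notes for later, so here is the bookkeeping from the drawing. In `[CH2:9]=[CH:8][C:7](=[CH2:1])OC`, C7 carries the methoxy group and is double-bonded to C1, while C8 is double-bonded to C9 and singly bonded to C7. The two open ends of that unit are therefore C1 and C9. In `[O:4]=[CH:3]Cc1cccnc1`, the aldehyde carbon C3 is double-bonded to O4 and carries a methylene link to the pyridine ring.

The step drawn here, read from left to right, is a hetero-Diels-Alder reaction of a diene with a heterodienophile.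

Keep the labels straight: C1, the methylene end attached to the methoxy-bearing carbon, is the one that takes the oxygen O4, and C9 takes the aldehyde carbon C3. C3-O4 drops to a single bond, C7-C1 drops to a single bond, C9-C8 drops to a single bond, and C8-C7 rises to a double bond. Walking around the product `CO[C:7]1=[CH:8][CH2:9][C@H:3](Cc2cccnc2)[O:4][CH2:1]1` gives C7, C8, C9, C3, O4 and C1, a ring of six atoms, with the methoxy group on C7 and the pyridylmethyl group on C3.

The saddle point and the minima on both sides were optimised at B3LYP-D3(BJ)/def2-SVP, and every other level here is a single point on those geometries. At the saddle point the reacting atoms form a ring of six atoms, and the shape is exo.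

What I want to pin down: how high does the saddle point stand above the two separated molecules, how much energy separates the two sides of the step, and how far do those numbers differ from level to level?

The level is B3LYP-D3(BJ)/def2-SVP in the gas phase, the energies are given in electronic energy and a barrier is counted from the separated molecules, unless something else is named. For the saddle point, the calculation has a 22.8 kcal/mol barrier above the separated molecules, in electronic energy at B3LYP-D3(BJ)/def2-SVP in the gas phase. Between the two sides of the step stands a reaction energy of -27.8 kcal/mol between the separate, relaxed molecules of the two sides, in electronic energy at B3LYP-D3(BJ)/def2-SVP in the gas phase.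

Now the single points, in this order: PBE0-D3(BJ)/def2-SVP and ωB97X-D/def2-SVP, which use the basis set of the geometry's own level, then M06-2X/6-311+G(d,p), which uses another.

What does the same saddle point cost at the first of these? Here I note a 20.8 kcal/mol barrier above the separated molecules, in electronic energy at PBE0-D3(BJ)/def2-SVP//B3LYP-D3(BJ)/def2-SVP in the gas phase. Across the step comes a reaction energy of -36.4 kcal/mol between the separate, relaxed molecules of the two sides, in electronic energy at PBE0-D3(BJ)/def2-SVP//B3LYP-D3(BJ)/def2-SVP in the gas phase. Going from B3LYP-D3(BJ)/def2-SVP to PBE0-D3(BJ)/def2-SVP//B3LYP-D3(BJ)/def2-SVP, in electronic energy in the gas phase, lowers the barrier, counted from the separated molecules, by 2.0 kcal/mol.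

On to the second. The saddle point now stands at a 26.3 kcal/mol barrier above the separated molecules, in electronic energy at ωB97X-D/def2-SVP//B3LYP-D3(BJ)/def2-SVP in the gas phase. For the two sides, the entry is a reaction energy of -33.4 kcal/mol between the separate, relaxed molecules of the two sides, in electronic energy at ωB97X-D/def2-SVP//B3LYP-D3(BJ)/def2-SVP in the gas phase. Going from B3LYP-D3(BJ)/def2-SVP to ωB97X-D/def2-SVP//B3LYP-D3(BJ)/def2-SVP, in electronic energy in the gas phase, raises the barrier, counted from the separated molecules, by 3.5 kcal/mol.

That leaves the third, with its other basis set. Its single point on the saddle geometry yields a 28.0 kcal/mol barrier above the separated molecules, in electronic energy at M06-2X/6-311+G(d,p)//B3LYP-D3(BJ)/def2-SVP in the gas phase. The two sides are separated by a reaction energy of -29.3 kcal/mol between the separate, relaxed molecules of the two sides, in electronic energy at M06-2X/6-311+G(d,p)//B3LYP-D3(BJ)/def2-SVP in the gas phase. Going from B3LYP-D3(BJ)/def2-SVP to M06-2X/6-311+G(d,p)//B3LYP-D3(BJ)/def2-SVP, in electronic energy in the gas phase, raises the barrier, counted from the separated molecules, by 5.2 kcal/mol.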